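In `C[c:5]1[n:11][n:8][cH:1][n:9][n:6]1`, C5 carries a methyl group and C1 a hydrogen; in `[CH2:3]=[C:2](C)C(F)(F)F`, C2 carries a methyl group and a trifluoromethyl group, and C3 is a methylene end. The ring of the first molecule has six atoms, four of them nitrogen. Two bonds must form, C5-C2 and C1-C3. C2-C3 drops to a single bond, while N6-N9 and N11-N8 rise to double bonds.

What should such a pairing cost? The forecaster reasoned that this ring would want an alkene rich in electrons, and that the trifluoromethyl group would pull density out of this one. The groups on C2 should also resist the approach to C5. The methyl group on C5 should weaken the pairing further. For the energy of the whole step, the forecaster reasoned that two pi bonds would be exchanged for two new carbon-carbon single bonds. It expected that trade to pay, but it also expected the groups around the new C5-C2 bond to eat into the gain.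

Before any number means anything, its terms need fixing: barriers are counted from the separated molecules; unless something else is named they are given in electronic energy, in the gas phase, at ωB97M-V/def2-TZVP//B3LYP-D3(BJ)/def2-SVP. For this saddle point the calculation gives a barrier in electronic energy above the separated molecules at ωB97M-V/def2-TZVP//B3LYP-D3(BJ)/def2-SVP in the gas phase that comes to 18.9 kcal/mol. On the height of the climb, the blind forecast of 28.0 kcal/mol for the barrier in electronic energy above the separated molecules at ωB97M-V/def2-TZVP//B3LYP-D3(BJ)/def2-SVP in the gas phase lies 9.1 kcal/mol over the calculated value. And what of the whole step? Here the computed result is a reaction energy in electronic energy between the separate, relaxed molecules of the two sides at ωB97M-V/def2-TZVP//B3LYP-D3(BJ)/def2-SVP in the gas phase that comes to -21.9 kcal/mol. The blind forecast of -14.0 kcal/mol for the reaction energy in electronic energy between the separate, relaxed molecules of the two sides at ωB97M-V/def2-TZVP//B3LYP-D3(BJ)/def2-SVP in the gas phase lies 7.9 kcal/mol over the calculated value.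

Is that first figure the barrier, though? It depends on the kind of energy. Next comes a barrier in electronic energy with zero-point energy above the separated molecules at ωB97M-V/def2-TZVP//B3LYP-D3(BJ)/def2-SVP in the gas phase that comes to 20.6 kcal/mol. Enthalpy brings a barrier in enthalpy above the separated molecules at ωB97M-V/def2-TZVP//B3LYP-D3(BJ)/def2-SVP in the gas phase that comes to 19.7 kcal/mol. Free energy then stands at a barrier in free energy (harmonic, 1 atm) above the separated molecules at ωB97M-V/def2-TZVP//B3LYP-D3(BJ)/def2-SVP in the gas phase that comes to 35.2 kcal/mol. The treatment of the low modes enters through a barrier in free energy (low modes after Grimme, 1 atm) above the separated molecules at ωB97M-V/def2-TZVP//B3LYP-D3(BJ)/def2-SVP in the gas phase that comes to 35.2 kcal/mol.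

What does a standard state change? The standard state of a free energy is the reference to which every species is referred: a fixed pressure for a gas, a fixed molar concentration for a dissolved species. On the molar reference the calculation reaches a barrier in free energy (harmonic, 1 M) above the separated molecules at ωB97M-V/def2-TZVP//B3LYP-D3(BJ)/def2-SVP in the gas phase that comes to 33.3 kcal/mol. Its low-mode counterpart is a barrier in free energy (low modes after Grimme, 1 M) above the separated molecules at ωB97M-V/def2-TZVP//B3LYP-D3(BJ)/def2-SVP in the gas phase that comes to 33.3 kcal/mol.

One question remains: how much hangs on the level of theory? On the geometries optimised at B3LYP-D3(BJ)/def2-SVP, the saddle point's and those of the minima on both sides, the barrier in electronic energy above the separated molecules in the gas phase comes to 13.7 kcal/mol at B3LYP-D3(BJ)/def2-SVP, 23.7 kcal/mol at B3LYP/6-31G(d), 15.0 kcal/mol at PBE0-D3(BJ)/def2-TZVP, 21.4 kcal/mol at ωB97X-D/def2-TZVP and 18.9 kcal/mol at ωB97M-V/def2-TZVP. Step by step, going from B3LYP-D3(BJ)/def2-SVP to B3LYP/6-31G(d)//B3LYP-D3(BJ)/def2-SVP, in electronic energy in the gas phase, raises the barrier, counted from the separated molecules, by 10.0 kcal/mol. Likewise, going from B3LYP-D3(BJ)/def2-SVP to PBE0-D3(BJ)/def2-TZVP//B3LYP-D3(BJ)/def2-SVP, in electronic energy in the gas phase, raises the barrier, counted from the separated molecules, by 1.4 kcal/mol. Finally, going from B3LYP-D3(BJ)/def2-SVP to ωB97X-D/def2-TZVP//B3LYP-D3(BJ)/def2-SVP, in electronic energy in the gas phase, raises the barrier, counted from the separated molecules, by 7.8 kcal/mol.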